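The starting molecule is an open chain: a terminal methylene on an amino-bearing carbon, a second double bond whose outer carbon carries a hydroxyl group, and a carboxylic acid group at the end. The product is bicyclic, a three-membered carbon ring sharing an edge with a ring that contains oxygen.

`N[C:1](=[CH2:6])/[CH:8]=[C:5](/O)[C:9](O)=[O:2]>>N[C:1]12[O:2][C:9](O)=[C:5](O)[CH:8]1[CH2:6]2`

Two bonds form, C8-C6 and C1-O2; none breaks. At the transition state the reacting atoms form a ring of six atoms.

Reactant end of the path, transition state, product end: in that order, the Wiberg orders (IAO basis, at B3LYP-D3(BJ)/def2-SVP) of the bonds that change: C8-C6 0.02, 0.60, 0.95; C1-O2 0.00, 0.35, 0.88; C1-C6 1.65, 1.16, 0.95; C9-O2 1.71, 1.34, 1.02; C9-C5 1.03, 1.33, 1.61; C5-C8 1.63, 1.21, 1.02.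

C8-C6 joins the terminal methylene carbon to the chain carbon bearing one hydrogen and closes the three-membered ring, while C1-O2 ties the carbonyl oxygen of the acid group to the amino-bearing carbon. In the calculation, of the bonds that form or break, C8-C6, which forms, has come furthest at the transition state, 62% of its change in bond order, and C1-O2, which forms, least, 40%.

The transition state has a single imaginary frequency of 658i cm-1; of the stretching of the two forming bonds in that mode C8-C6 makes up the largest share, 64%.

In e, and once more in the order reactant end of the path, transition state, product end, the labelled atoms bear these IAO charges, at B3LYP-D3(BJ)/def2-SVP: C6 -0.38, -0.36, -0.30; C1 0.13, 0.26, 0.30; O2 -0.45, -0.51, -0.38; C9 0.49, 0.41, 0.33; C5 0.12, -0.01, 0.05; C8 -0.15, -0.11, -0.16.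

C5 is the hydroxyl-bearing carbon that sits between the acid carbon C9 and the chain carbon C8. By the computed charges, on the way to the transition state C5 has become more negative by 0.13 e: the largest such shift among the labelled atoms.

C1 is the carbon that carries the amino group; in the product it belongs to both rings and is bonded to the ring oxygen O2. For this atom, on the way to the transition state C1 has become more positive by 0.13 e: the largest such shift among the labelled atoms.

Added up over the changing bonds that end at one atom, the Wiberg orders at the reactant end of the path, at the transition state and at the product end come to: C5 (C9-C5 and C5-C8): 2.66, 2.54, 2.63, at the transition state neither lowest nor highest by as much as 0.10; C1 (C1-O2 and C1-C6): 1.65, 1.51, 1.83, lowest at the transition state.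

For the closure of both rings in the same step, starting from the open chain with its acid group, the calculation finds a 60.2 kcal/mol barrier in electronic energy above the minimum at the reactant end of the path at ωB97M-V/def2-TZVP//B3LYP-D3(BJ)/def2-SVP in the gas phase.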